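`C=[C:3](C)[C:5](C)(N)[CH2:1][N:8](N)N`

Four atoms, N8, C3, C5 and C1, make up the ring in which the bonds change at the saddle point of this step: `C=[C:3](C)[C:5](C)(N)[CH2:1][N:8](N)N>>C[C:5](N)=[CH2:1].C=[C:3](C)[N:8](N)N`. A carbon-nitrogen bond forms, a carbon-carbon bond breaks, a carbon-nitrogen bond breaks and a carbon-carbon single bond becomes a double bond: this step and the other members of its class, steps that start from one molecule, taken from two public data sets and computed anew, share this pattern of bonds. Membership goes by the changing bonds and by which of them share an atom, not by what else the molecule bears; the largest member has 10 non-hydrogen atoms.

The reactant is a branched amine whose reacting atoms lie along a chain from C3 through C5 and C1 to N8. C3 is an alkene carbon: it carries a methyl group and a terminal methylene joined by a double bond, and its remaining bond goes to C5. C5 is a quaternary carbon, bearing a methyl group and an amino group beside its bonds to C3 and C1. C1 is a methylene carbon that links C5 to N8. N8 bears C1 and two amino groups, which puts three nitrogens in a row with N8 in the middle. C3 and N8 stand apart in this chain, with C5 and C1 between them, and the reactant has no bond joining them.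

That bond is the new one: N8-C3 forms. C3-C5 breaks, N8-C1 breaks, and C5-C1 rises to a double bond. These changes divide the atoms into two sets, C5 and C1 with their substituents in one molecule, C3 and N8 with theirs in the other. One product, `[CH2:1]=[C:5](C)N`, is an enamine in which C5 bears its methyl and amino groups and a double bond to the new terminal methylene C1. In the other, `C=[C:3](C)[N:8](N)N`, the alkene carbon C3 bears N8 in place of C5, and N8 now bears C3 and its two amino groups.

One level throughout, B3LYP-D3(BJ)/def2-SVP, geometries and harmonic frequencies included; 298.15 K, an ideal gas at 1 atm; in this class one molecule passes through the saddle point; each barrier is taken from the minimum at the reactant end of the path. Three terms lead from the electronic barrier to the free energy of activation: zero-point energy, thermal enthalpy, and minus the temperature times the entropy, each as a change. In free energy the barrier of this step reads 65.9 kcal/mol, in electronic energy 67.4 kcal/mol: they differ by the correction, -1.5 kcal/mol. Among 387 steps of this class the correction runs from -3.4 kcal/mol to -0.8 kcal/mol in four cases of five, with -1.9 kcal/mol as its median; the step told here lies inside that range. The rule to carry over: electronic barrier less 1.9 kcal/mol gives the barrier in free energy, within 1.5 kcal/mol for at least four in five counted steps. 67.4 kcal/mol less 1.9 kcal/mol leaves 65.5 kcal/mol; computed: 65.9 kcal/mol; the gap, 0.4 kcal/mol, lies inside the margin.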